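The bonds that have to be made and broken stand in the reaction `[CH2:1]=[N+:5]=[N-:8].CC(=O)O[C:3]1=[CH:7]CCC1>>CC(=O)O[C@@:3]12CCC[C@@H:7]1[N:8]=[N:5][CH2:1]2`. Two new bonds are needed: C1-C3 forms between the methylene carbon of diazomethane and the ring carbon that carries the ester oxygen, and N8-C7 forms between the terminal nitrogen and the ring carbon that carries a hydrogen. No bond breaks as drawn: C1-N5 drops to a single bond and C3-C7 drops to a single bond, so each partner gives up one double bond. One partner, diazomethane, is a chain of three heavy atoms: C1 carries two hydrogens, N5 in the middle bears a formal positive charge, and N8 at the end bears a formal negative charge. The other partner is a cyclopentene ring of five carbons, with C3 and C7 joined by the double bond and three methylene groups closing the ring; C3 carries the acetate group through oxygen, and C7 carries one hydrogen. Read across the arrow, C1 and N8, the two ends of the chain, bond to C3 and C7, the two ends of the double bond. The carbon end of the chain thus goes to the carbon with the acetate group, and the nitrogen end goes to the carbon with the hydrogen. In the product a new ring of five atoms runs through C1, C3, C7, N8 and N5, and it shares C3 and C7 with the carbocycle, which gives two fused rings of five atoms each. N5 and N8 stay joined by a double bond within the new ring, and neither bears a formal charge in the product. C3 now has four neighbours: the oxygen, C1, C7 and a ring methylene. C7 keeps its hydrogen and is bonded to N8, C3 and a ring methylene. No hydrogen moves, and the acetate group stays on C3. Both C3 and C7 are stereocentres as drawn. At the saddle point the reacting atoms form a ring of five atoms, C1, N5, N8, C7 and C3.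

Energies are electronic, at B3LYP-D3(BJ)/def2-SVP; the barrier is counted from the complex of the two partners; each number in a solvent rests on single points at the gas-phase geometries and is set against the gas phase; 0.5 kcal/mol or less counts as about the same. For this saddle point the calculation finds a barrier of 19.9 kcal/mol in the gas phase. Acetonitrile lowers the barrier by 0.3 kcal/mol in the conductor-like model and lowers it by 0.8 kcal/mol in SMD: the first counts as about the same as in the gas phase. Toluene lowers the barrier by 0.2 kcal/mol in the conductor-like model and lowers it by 0.4 kcal/mol in SMD: both count as about the same as in the gas phase. In the conductor-like model the barrier comes out about the same in acetonitrile and in toluene: 0.1 kcal/mol apart. The charges are IAO charges. The labelled atoms are C1, N5 and N8 of the diazomethane chain and C3 and C7 of the ring double bond; at them C1-C3 forms, N8-C7 forms, C1-N5 drops to a single bond, C3-C7 drops to a single bond, and N5-N8 stands as a double bond in both drawings. Signs aside, the labelled atoms bear 0.30 e less charge at the transition state than at the reactant end of the path. In every 100 steps computed alike whose labelled atoms bear over 0.10 e less charge, signs aside, at the transition state, acetonitrile in the conductor-like model lowers the barrier in 31, raises it in 33 and leaves it about the same in 36: this step belongs to the 36 with about the same barrier; in SMD acetonitrile lowers this step's barrier.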